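`COC(=O)[N:8]=[N+:7]=[N-:5].COC[CH:2]=[CH2:3]>>COC[C@@H:2]1[N:8](C(=O)OC)[N:7]=[N:5][CH2:3]1`

`COC(=O)[N:8]=[N+:7]=[N-:5].C[Se][CH:2]=[CH2:3]>>COC(=O)[N:8]1[N:7]=[N:5][CH2:3][C@@H:2]1[Se]C`

The pair shown is made of two reactions of a single class: each time, from left to right as drawn, a 1,3-dipolar cycloaddition of an azide to an alkene.

The single change between the two: the group on C2 is methoxymethyl in the methoxymethyl member and methylseleno in the methylseleno member. Left-hand side of each reaction: two separate molecules. One is an azide with a methyl ester group on N8, its nitrogen chain running N8, N7, N5, with a positive formal charge on N7 and a negative one on N5. The other is an alkene whose double bond is C2-C3, with C3 a methylene end. Right-hand side: one molecule, a five-membered ring of C2, N8, N7, N5 and C3, with no formal charges. The bond changes are the same in both members. New on the right-hand side are two bonds, N8-C2 and N5-C3. N8-N7 drops to a single bond, and C2-C3 drops to a single bond; no bond is lost outright. The changed group sits on C2 on both sides, directly on an atom whose bonds change: on the alkene carbon at the left, on the ring carbon bonded to N8 at the right. In the methylseleno member, selenium itself is bonded to C2. In the methoxymethyl member, a methylene carbon is bonded to C2 and the oxygen is bonded to that methylene carbon, one atom further off.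

Structures are not part of the comparison: reactants and products are the gas-phase ones in both media; the reaction energies compared are electronic ones, from the single level B3LYP-D3(BJ)/def2-SVP; reaction energies are ranked with their signs, the more negative being the lower, and not ranked at 1.0 kcal/mol or less apart; one definition serves both members: right-hand side less left-hand side, taken between the separate, relaxed molecules of the two sides.

The methoxymethyl member's reaction energy in the gas phase amounts to -32.5 kcal/mol, the methylseleno member's to -29.2 kcal/mol; the methoxymethyl member's reaction energy is the lower of the two, by 3.3 kcal/mol.

The methoxymethyl member has a reaction energy of -33.5 kcal/mol in a conductor-like polarizable continuum model of toluene, the methylseleno member one of -30.3 kcal/mol: a difference of 3.2 kcal/mol, and the methoxymethyl member lies lower.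

On paper, the methylseleno member's reaction forwards and the methoxymethyl member's backwards add up to an exchange, whose energy is the methylseleno member's reaction energy less the methoxymethyl member's.

On going from the gas phase to the conductor-like model of toluene the reaction energy of the methoxymethyl member shifts by -1.0 kcal/mol, the one of the methylseleno member by -1.1 kcal/mol; the difference between the two changes by 0.1 kcal/mol, from +3.3 kcal/mol to +3.2 kcal/mol.

From 758 reactions of this class 837 pairs were formed and counted: this change of medium shifts a reaction energy by 0.5 kcal/mol and the difference within a pair by 0.3 kcal/mol, median sizes; in eight pairs out of ten the difference changes by at most 0.7 kcal/mol; a lower member is named in the gas phase in 574 pairs; in the conductor-like model of toluene that member stays lower in 541, gives way in none, and the call is too close in 33; the pairs counted for the class include this pair.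

Looking ahead to the next pair of this class, the difference in the gas phase is kept as the estimate in the conductor-like model of toluene, with 0.7 kcal/mol either way covering eight cases out of ten; in 541 of the 574 ranked pairs the lower member stays the same; a difference changes by 0.3 kcal/mol in the median, a reaction energy on its own shifts by 0.5 kcal/mol: more, though not twice as much; what is measured is the change of medium, not the error of the continuum model.

For this pair the rule is off by 0.1 kcal/mol, a miss within the 0.7 kcal/mol that covers eight pairs in ten; in the gas phase as in the conductor-like model of toluene, the lower reaction energy belongs to the methoxymethyl member.

How often such an estimate holds was counted on some computed cases of the class; for further cases it may hold less often.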